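Bonds to track in `Clc1cccc(/[CH:7]=[CH:2]\[CH2:4][N:6]=[N+:8]=[N-:1])c1>>Clc1cccc([C@@H:7]([N:1]=[N+:8]=[N-:6])[CH:2]=[CH2:4])c1`: N1-C7 has to form and N6-C4 has to break. The step drawn here, read from left to right, is a [3,3]-sigmatropic shift of an allylic azide (Winstein rearrangement).

Reading the left side: C4 is a methylene carrying the azide through N6, C2 and C7 share the double bond, and C7 carries the aryl ring, with the chlorine meta to that attachment. N1 is the free end of the nitrogen chain N6, N8, N1. On the right, N1 is the atom on carbon, N6 is the free end, and N8 stays in the middle. The carbon chain changes too: C2-C7 drops to a single bond and C4-C2 rises to a double bond. C4 ends up as the terminal methylene of a vinyl group. C7 ends up carrying four different groups (hydrogen, the aryl ring, C2 and N1), and the product is drawn as one enantiomer. The azide is drawn with two double bonds on both sides, so the drawing shows the nitrogen chain simply turned end for end.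

What does it cost to get from the left structure to the right one? Where does that count begin, and how far does the figure move with the level of theory applied to the same geometries?

What follows is electronic energy at ωB97M-V/def2-TZVP on geometries from B3LYP-D3(BJ)/def2-SVP in the gas phase, with each barrier counted from the reactant at its lowest located minimum, wherever nothing else is named. The saddle point between the two structures stands at a barrier of 28.2 kcal/mol above the reactant at its lowest located minimum, in electronic energy at ωB97M-V/def2-TZVP//B3LYP-D3(BJ)/def2-SVP in the gas phase.

Now the starting point of the count. The reactant end of the path is a minimum in its own right, and it gives a second zero. Measured from there, the same saddle point carries a barrier of 28.5 kcal/mol above the minimum at the reactant end of the path, in electronic energy at ωB97M-V/def2-TZVP//B3LYP-D3(BJ)/def2-SVP in the gas phase.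

Next the level, with the geometries held as they are. The barrier in electronic energy above the reactant at its lowest located minimum in the gas phase, always with the saddle point and the minima on both sides as optimised at B3LYP-D3(BJ)/def2-SVP, comes to 26.5 kcal/mol at B3LYP-D3(BJ)/def2-SVP, 28.5 kcal/mol at M06-2X/6-31G(d), 29.9 kcal/mol at PBE0-D3(BJ)/def2-SVP, 30.0 kcal/mol at ωB97X-D/6-311+G(d,p) and 28.2 kcal/mol at ωB97M-V/def2-TZVP.

Those figures also read as shifts against the level that produced the geometries, and I want three of them in these notes. To begin, with B3LYP-D3(BJ)/def2-SVP as the reference, M06-2X/6-31G(d)//B3LYP-D3(BJ)/def2-SVP gives a barrier, counted from the reactant at its lowest located minimum, that is 2.0 kcal/mol higher, in electronic energy in the gas phase. Next on my list, with B3LYP-D3(BJ)/def2-SVP as the reference, PBE0-D3(BJ)/def2-SVP//B3LYP-D3(BJ)/def2-SVP gives a barrier, counted from the reactant at its lowest located minimum, that is 3.4 kcal/mol higher, in electronic energy in the gas phase. Third, with B3LYP-D3(BJ)/def2-SVP as the reference, ωB97X-D/6-311+G(d,p)//B3LYP-D3(BJ)/def2-SVP gives a barrier, counted from the reactant at its lowest located minimum, that is 3.5 kcal/mol higher, in electronic energy in the gas phase.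

That leaves where the step ends up, at the right-hand structure. The step has a 3.2 kcal/mol reaction energy between the minima at the two ends of the path, in electronic energy at B3LYP-D3(BJ)/def2-SVP in the gas phase. The same pair of minima has a 2.0 kcal/mol reaction energy between the minima at the two ends of the path, in electronic energy at ωB97M-V/def2-TZVP//B3LYP-D3(BJ)/def2-SVP in the gas phase.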